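`C[C:5]([CH:3]=[CH2:9])=[CH2:6].C1CC1[CH:4]=[O:8]>>C[C:5]1=[CH:3][CH2:9][O:8][C@H:4](C2CC2)[CH2:6]1`

`O=C[C:5]([CH:3]=[CH2:9])=[CH2:6].C1CC1[CH:4]=[O:8]>>O=C[C:5]1=[CH:3][CH2:9][O:8][C@@H:4](C2CC2)[CH2:6]1`

The two reactions drawn here belong to one class: read from left to right, each is a hetero-Diels-Alder reaction of a diene with a heterodienophile.

The one change between the two structures is the group on C5: a methyl group in the methyl member, a formyl group in the formyl member. The methyl member's diene is isoprene; the formyl member's diene has the same four-carbon chain, with the formyl carbon bonded to C5. In both, the chain runs C6, C5, C3, C9, with double bonds C6-C5 and C3-C9 joined by the single bond C5-C3. The partner in both is cyclopropanecarbaldehyde: C4 bears the cyclopropyl ring and a hydrogen, and is double-bonded to O8. Two bonds form in each member: C6-C4 and C9-O8. No bond breaks outright. C4-O8, C6-C5 and C3-C9 each drop to a single bond, and C5-C3 rises to a double bond. The changed group stands on C5, an atom that forms no new bond and loses none. C5 is directly bonded to C6, a diene end that forms a new bond. Each product is a six-membered ring of C5, C3, C9, O8, C4 and C6, with one oxygen, a double bond at C5-C3, cyclopropyl on C4, and the member's own group on C5.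

Each structure is the one optimised at B3LYP-D3(BJ)/def2-SVP, whatever the level of its energy; electronic energy and the gas phase apply to every barrier here; the two barriers have the same kind of zero: the separated molecules; at 1.0 kcal/mol or less a gap counts as too close to call.

At B3LYP-D3(BJ)/def2-SVP the barrier is 24.8 kcal/mol for the methyl member and 23.6 kcal/mol for the formyl member: the formyl member has the lower barrier, by 1.2 kcal/mol.

The methyl member comes to a barrier of 27.7 kcal/mol at B3LYP-D3(BJ)/def2-TZVP, the formyl member to one of 26.1 kcal/mol; between the two lies a gap of 1.6 kcal/mol, the formyl member being the lower.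

The change from B3LYP-D3(BJ)/def2-SVP to B3LYP-D3(BJ)/def2-TZVP moves the methyl member's barrier by +2.9 kcal/mol and the formyl member's by +2.5 kcal/mol; with its sign, as the formyl member's barrier less the methyl member's, the gap reads -1.2 kcal/mol and then -1.6 kcal/mol: a move of 0.4 kcal/mol.

With 509 pairs of 516 reactions of this class counted, a barrier's move has a median size of 3.8 kcal/mol, a gap's move one of 0.3 kcal/mol, and eight of ten gaps move by no more than 0.9 kcal/mol; the order that is called at B3LYP-D3(BJ)/def2-SVP, in 357 pairs, stands at B3LYP-D3(BJ)/def2-TZVP in 334, is turned round in 1 and is too close to call in 22; this pair is among those counted.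

Should a further pair of this class come up, take the gap at B3LYP-D3(BJ)/def2-SVP as the estimate of the gap at B3LYP-D3(BJ)/def2-TZVP, usually to within 0.9 kcal/mol; against a gap's 0.3 kcal/mol, a barrier's own median move is 3.8 kcal/mol: twice as much or more; how true either level is lies outside these numbers.

This pair's gap moves by 0.4 kcal/mol, within the allowance of 0.9 kcal/mol; the order of the two holds, with the formyl member the lower at B3LYP-D3(BJ)/def2-SVP as at B3LYP-D3(BJ)/def2-TZVP.

How often such an estimate holds was counted on some computed cases of the class; for further cases it may hold less often.

The members are compared by their exo transition states, and the endo ones are left out.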